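In `C[C:4]1=[C:5](c2cccnc2)[O:1][C:3](=[O:10])[C:7]1=[O:9]>>C[C:4]([C:5](c1cccnc1)=[O:1])=[C:7]=[O:9].[C-:3]#[O+:10]`, which bonds change, and how high is the barrier from one level of theory to the next?

Two bonds have to break: O1-C3 and C3-C7. Those two are the only links that hold C3 in the five-membered ring, and C3 leaves with O10 as carbon monoxide. As drawn, no new pair of atoms becomes bonded, so the rest of the work lies in changes of bond order. O1-C5 rises to a double bond. C7-C4 rises to a double bond. C4-C5 drops to a single bond. C3-O10 rises to a triple bond. The methyl group on C4 and the pyridine ring on C5 stay attached throughout.

As drawn, from left to right, this step is a loss of carbon monoxide from a furan-2,3-dione to an alpha-oxoketene.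

The saddle point and the minima on both sides were optimised at B3LYP-D3(BJ)/def2-SVP, and every other level is a single point on those geometries. That leaves three questions. How high is the saddle point above the reactant? What does each single point give? How far does each one stand from the geometry's own level?

Barriers are counted from the reactant at its lowest located minimum; unless something else is named they are given in electronic energy, in the gas phase, at B3LYP-D3(BJ)/def2-SVP. The optimisation's own energies give a barrier of 35.1 kcal/mol in electronic energy above the reactant at its lowest located minimum at B3LYP-D3(BJ)/def2-SVP in the gas phase. The first single point brings a barrier of 35.8 kcal/mol in electronic energy above the reactant at its lowest located minimum at B3LYP/def2-SVP//B3LYP-D3(BJ)/def2-SVP in the gas phase. Changing the basis set, the calculation arrives at a barrier of 30.9 kcal/mol in electronic energy above the reactant at its lowest located minimum at B3LYP-D3(BJ)/def2-TZVP//B3LYP-D3(BJ)/def2-SVP in the gas phase. The remaining two levels share a functional of their own. One of them yields a barrier of 35.9 kcal/mol in electronic energy above the reactant at its lowest located minimum at M06-2X/6-31G(d)//B3LYP-D3(BJ)/def2-SVP in the gas phase, and the last comes to a barrier of 34.2 kcal/mol in electronic energy above the reactant at its lowest located minimum at M06-2X/def2-TZVP//B3LYP-D3(BJ)/def2-SVP in the gas phase.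

Now for the two sides of the equation, with the open-chain product and carbon monoxide counted apart from each other. The geometry's own level stands at a reaction energy of 24.7 kcal/mol in electronic energy between the separate, relaxed molecules of the two sides at B3LYP-D3(BJ)/def2-SVP in the gas phase. The next two single points supply a reaction energy of 21.8 kcal/mol in electronic energy between the separate, relaxed molecules of the two sides at B3LYP/def2-SVP//B3LYP-D3(BJ)/def2-SVP in the gas phase and a reaction energy of 17.2 kcal/mol in electronic energy between the separate, relaxed molecules of the two sides at B3LYP-D3(BJ)/def2-TZVP//B3LYP-D3(BJ)/def2-SVP in the gas phase. Last come a reaction energy of 22.1 kcal/mol in electronic energy between the separate, relaxed molecules of the two sides at M06-2X/6-31G(d)//B3LYP-D3(BJ)/def2-SVP in the gas phase and a reaction energy of 16.6 kcal/mol in electronic energy between the separate, relaxed molecules of the two sides at M06-2X/def2-TZVP//B3LYP-D3(BJ)/def2-SVP in the gas phase.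

That leaves the barrier at each single point, taken in the same order against the level of the geometry. For the first one, set against B3LYP-D3(BJ)/def2-SVP, B3LYP/def2-SVP//B3LYP-D3(BJ)/def2-SVP moves the barrier, counted from the reactant at its lowest located minimum, by 0.7 kcal/mol, which counts as about the same, both in electronic energy in the gas phase. With the basis set changed, set against B3LYP-D3(BJ)/def2-SVP, B3LYP-D3(BJ)/def2-TZVP//B3LYP-D3(BJ)/def2-SVP lowers the barrier, counted from the reactant at its lowest located minimum, by 4.2 kcal/mol, both in electronic energy in the gas phase. At the third single point, set against B3LYP-D3(BJ)/def2-SVP, M06-2X/6-31G(d)//B3LYP-D3(BJ)/def2-SVP moves the barrier, counted from the reactant at its lowest located minimum, by 0.8 kcal/mol, which counts as about the same, both in electronic energy in the gas phase. And for the fourth, set against B3LYP-D3(BJ)/def2-SVP, M06-2X/def2-TZVP//B3LYP-D3(BJ)/def2-SVP moves the barrier, counted from the reactant at its lowest located minimum, by 0.9 kcal/mol, which counts as about the same, both in electronic energy in the gas phase.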